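In the reaction `C[O:6][C:8](=[O:5])[C:2](=O)NN>>[O+:5]#[C-:8].C[O:6][C:2](=O)NN`, the ester carbon C8 carries O5 and the methoxy oxygen O6 and is joined to the carbonyl carbon C2, and C2 bears a hydrazinyl group. The second member, `C[O:6][C:8](=[O:5])[C:2](=O)C(N)=O>>[O+:5]#[C-:8].C[O:6][C:2](=O)C(N)=O`, has a carbamoyl group in that place on C2 and is otherwise the same. In each of the two, as drawn, C8 and O5 leave as carbon monoxide, C2-C8 and C8-O6 break, and the new bond C2-O6 forms. The one change sits on C2, an atom at which one bond forms and another breaks.

The forecaster reasoned that the barrier would depend on how readily C2 would accept O6 while its bond to C8 loosened. The forecaster pictured C2 of the carbamoyl member as a strongly electron-poor ketone carbon that would welcome O6. The forecaster judged C2 of the hydrazinyl member to be an amide carbon with a nitrogen lone pair that would make it a poorer acceptor. The forecaster concluded that the carbamoyl member would have the lower barrier, and it reasoned that a change at the accepting carbon would open a real gap.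

In what follows, barriers are counted from the minimum at the reactant end of the path; unless something else is named they are given in electronic energy, in the gas phase, at ωB97M-V/def2-TZVP//B3LYP-D3(BJ)/def2-SVP. The blind forecast that the carbamoyl member would have the lower barrier holds: the barrier in electronic energy above the minimum at the reactant end of the path at ωB97M-V/def2-TZVP//B3LYP-D3(BJ)/def2-SVP in the gas phase for the carbamoyl member, 44.7 kcal/mol, is lower than that for the hydrazinyl member, 63.7 kcal/mol. As to the size of the difference, the blind forecast of 6.0 kcal/mol for the gap by which the carbamoyl member would lie below the other, both barriers taken in electronic energy above the minimum at the reactant end of the path at ωB97M-V/def2-TZVP//B3LYP-D3(BJ)/def2-SVP in the gas phase, came out 13.0 kcal/mol too small. From one member to the other, the barrier in electronic energy above the minimum at the reactant end of the path at ωB97M-V/def2-TZVP//B3LYP-D3(BJ)/def2-SVP in the gas phase of the hydrazinyl member lies 19.0 kcal/mol above that of the carbamoyl member. For comparison, the hydrazinyl member comes to a barrier for the hydrazinyl member of 65.5 kcal/mol in electronic energy above the minimum at the reactant end of the path at B3LYP-D3(BJ)/def2-SVP in the gas phase. The carbamoyl member comes to a barrier for the carbamoyl member of 45.2 kcal/mol in electronic energy above the minimum at the reactant end of the path at B3LYP-D3(BJ)/def2-SVP in the gas phase.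

The two transition states come next. The varied group stands on C2. The bond to ask about next is C2-C8. C2-C8 at the transition state of the hydrazinyl member, 1.65 Å, is longer than that bond at the transition state of the carbamoyl member, 1.57 Å. The two remaining bonds are C2-O6 and C8-O6. The two members are about the same in the C2-O6 distance and the C8-O6 distance, all at the transition state.

How far each bond has come is a separate question, and the bond orders are of Wiberg's kind, in the IAO basis and the charges are IAO charges, at B3LYP-D3(BJ)/def2-SVP. Taking the hydrazinyl member, at the transition state of the hydrazinyl member, C8-O6 is further along than C2-O6, and at the transition state of the hydrazinyl member, C2-O6 is further along than C2-C8. Turning to the carbamoyl member, at the transition state of the carbamoyl member, C2-O6 is less advanced than C8-O6, and at the transition state of the carbamoyl member, C2-C8 is less advanced than C2-O6. Along the path, the transition state is central in both members. At the far end of the step stand carbon monoxide and `COC(=O)NN` or `COC(=O)C(N)=O`, and the reaction energy in electronic energy between the minima at the two ends of the path at ωB97M-V/def2-TZVP//B3LYP-D3(BJ)/def2-SVP in the gas phase for the hydrazinyl member, -1.9 kcal/mol, is higher than that for the carbamoyl member, -9.7 kcal/mol.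

The charges on the reacting atoms remain, beginning at C2, the atom that bears the varied group. The charge on C2 at the transition state of the hydrazinyl member, 0.49 e, is more positive than that at the transition state of the carbamoyl member, 0.36 e. At the oxygen that moves, the charge on O6 at the transition state of the carbamoyl member, -0.41 e, is more positive than that at the transition state of the hydrazinyl member, -0.44 e. At the carbon that leaves, the charge on C8 at the transition state of the hydrazinyl member, 0.38 e, is more negative than that at the transition state of the carbamoyl member, 0.45 e. Does the charge on C8 go along with the barrier here?

In this pair the lower barrier in electronic energy above the minimum at the reactant end of the path at ωB97M-V/def2-TZVP//B3LYP-D3(BJ)/def2-SVP in the gas phase goes with the more positive charge on C8 at the transition state.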